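`CC(=O)O[C@@H:6](C)[C:5](=O)[CH:7]=[N+:4]=[N-:9]`

Take C6-C7, C6-C5 and C7-N4: which of these bonds have to be made, and which broken? Read them off the reaction as drawn: `CC(=O)O[C@@H:6](C)[C:5](=O)[CH:7]=[N+:4]=[N-:9]>>CC(=O)O[C@@H:6](C)[CH:7]=[C:5]=O.[N:4]#[N:9]`. The step drawn here, read from left to right, is a Wolff rearrangement.

On the left you have one molecule, `CC(=O)O[C@@H:6](C)[C:5](=O)[CH:7]=[N+:4]=[N-:9]`, a diazo ketone. What does it carry? C5 is the ketone carbon, bonded to its oxygen and standing between C6 and C7. C6 bears a hydrogen, a methyl group and the oxygen of an acetate ester. C7 bears one hydrogen and the diazo unit, with N4 bonded to C7 and N9 at the end of the chain; N4 has the formal positive charge and N9 the formal negative charge. On the right you have two molecules: the ketene `CC(=O)O[C@@H:6](C)[CH:7]=[C:5]=O` and dinitrogen, `[N:4]#[N:9]`. Which bond is new? C6-C7 forms, so C6 passes from C5 to C7. Which bonds are gone? C6-C5 breaks, and C7-N4 breaks, which leaves N4 and N9 as a molecule of their own. C5-C7 rises to a double bond, and C5 then has two double bonds, one to C7 and one to its oxygen. N4-N9, drawn double on the left, is a triple bond on the right.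

A reaction energy is the difference between the separate, relaxed molecules of the two sides; electronic energies in the gas phase are used throughout; both levels are run on one set of geometries, from B3LYP-D3(BJ)/def2-SVP. This step's reaction energy is -27.1 kcal/mol at B3LYP/def2-SVP and -24.1 kcal/mol at B3LYP-D3(BJ)/def2-SVP; that is a shift of +3.0 kcal/mol. Within the class, over 110 counted steps, the shift has a median of +3.0 kcal/mol, eight of ten from +2.1 kcal/mol to +3.8 kcal/mol; this step, one of those counted, lies inside that span. For a further step in this class, add 3.0 kcal/mol to the value at B3LYP/def2-SVP, and the result estimates that step's reaction energy at B3LYP-D3(BJ)/def2-SVP, usually to within 0.9 kcal/mol, that span's farthest reach from its median; such a margin covers the move from one level to the other and says nothing of the error left at the second. Worked on this step, -27.1 kcal/mol plus 3.0 kcal/mol makes -24.1 kcal/mol: the value at B3LYP-D3(BJ)/def2-SVP, to the tenth.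

How often such an estimate holds was counted on some computed cases of the class; for further cases it may hold less often.

With the geometries unchanged, a better level, ωB97M-V/def2-TZVP, gives this step a reaction energy of -36.2 kcal/mol.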